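Which bonds have to be made and broken in `C[C:7](C)=[C:1]=O.CO[C:6]#[C:3]C>>CO[C:6]1=[C:3](C)[C:7](C)(C)[C:1]1=O`, and what does the barrier of this step come to in two kinds of calculation?

Two bonds have to be made, C7-C3 and C1-C6, and no bond has to be broken outright: C7-C1 drops to a single bond, and C6-C3, drawn as a triple bond, ends as a double bond. The step drawn here, read from left to right, is a [2+2] cycloaddition of a ketene with an alkyne to a cyclobutenone.

Take the ketene, `C[C:7](C)=[C:1]=O`, atom by atom. Its central carbon, C1, holds the oxygen by a double bond and is joined to C7 by a second double bond. C1 bears nothing else. Beside that double bond, C7 bears two methyl groups. Neither of these two reacting carbons carries a hydrogen.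

Now the alkyne, `C[C:3]#[C:6]OC`. Its two reacting carbons are C6 and C3, joined by the triple bond. C6 bears the oxygen of a methoxy group, and C3 bears a methyl group. Neither of these carbons carries a hydrogen either.

The labels tell us how the two molecules pair up. C7, the carbon with the two methyl groups, is joined to C3, the methyl-bearing end of the alkyne. C1, the carbon with the oxygen, is joined to C6, the end bearing the methoxy group. Every atom of both molecules stays in the one product.

What is new in `CO[C:6]1=[C:3](C)[C:7](C)(C)[C:1]1=O` is a four-membered carbon ring, running C1, C6, C3, C7. C1 is now a ring carbonyl carbon, C6 and C3 are the ends of the ring double bond with their methoxy and methyl groups, and C7 is a saturated ring carbon with two methyl groups.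

Counted from the separated molecules: electronic energies, gas phase, geometries from B3LYP-D3(BJ)/def2-SVP throughout. This step's barrier reads 22.4 kcal/mol at B3LYP/def2-SVP and 14.6 kcal/mol at B3LYP-D3(BJ)/def2-SVP, a move by -7.8 kcal/mol. The 70 steps of its class computed alike show -6.3 kcal/mol in the median for that change, eight of ten between -8.0 kcal/mol and -4.7 kcal/mol: this step lies inside that span. In eight of ten or more of these steps the class's median, added to the barrier at B3LYP/def2-SVP, gave the barrier at B3LYP-D3(BJ)/def2-SVP to within 1.7 kcal/mol: on a next step of the class computed alike allow for that much. For this step the sum is 16.1 kcal/mol and the barrier at B3LYP-D3(BJ)/def2-SVP 14.6 kcal/mol: 1.5 kcal/mol apart, within the allowance; with nothing added the two barriers lie 7.8 kcal/mol apart; this step is one of the 70 steps counted.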